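Before any numbers, look at what sits where on the two molecules. The nitrile oxide `C[Si](C)(C)[C:9]#[N+:6][O-:3]` is a straight chain of three atoms: C9 carries a trimethylsilyl group and is joined to N6, and N6 is joined to O3. N6 bears the formal positive charge and O3 the formal negative one. Its partner `[CH2:5]=[C:8](C)F` has a double bond with two quite different ends. C8 carries a methyl group and a fluorine, and C5 is a bare methylene end with two hydrogens.

C9 and O3 can each reach either end of that double bond, and that gives the fork. In one orientation, `C[Si](C)(C)[C:9]#[N+:6][O-:3].C[C:8](F)=[CH2:5]>>C[Si](C)(C)[C:9]1=[N:6][O:3][C@:8](C)(F)[CH2:5]1`, C9-C5 forms and O3-C8 forms. This is the substituted carbon at oxygen path, and it ends in `C[C@@]1(F)CC([Si](C)(C)C)=NO1`. In the other orientation, `C[Si](C)(C)[C:9]#[N+:6][O-:3].C[C:8](F)=[CH2:5]>>C[Si](C)(C)[C:9]1=[N:6][O:3][CH2:5][C@:8]1(C)F`, C9-C8 forms and O3-C5 forms. This is the substituted carbon at carbon path, and it ends in `C[C@]1(F)CON=C1[Si](C)(C)C`. Both products hold a five-membered ring built from the same five atoms, joined in a different order.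

The forecaster reasoned that the silyl group on C9 would press against the methyl and the fluorine if C9 bonded to C8. The forecaster argued that the fluorine and the methyl would push electron density toward C5. The highest occupied orbital of the alkene should then be largest at C5, and the lowest unoccupied orbital of its partner should be largest at C9. The forecaster thought that pairing those two ends would bring C9 to C5 and leave O3 to close on C8. The forecaster expected that the substituted carbon at oxygen path would have the lower barrier, and it expected that the silyl group would widen the gap.

What follows is electronic energy at ωB97M-V/def2-TZVP on geometries from B3LYP-D3(BJ)/def2-SVP in the gas phase wherever nothing else is named, with each barrier counted from the separated molecules. On the choice of orientation, the blind forecast that the substituted carbon at oxygen path would have the lower barrier holds: the barrier in electronic energy above the separated molecules at ωB97M-V/def2-TZVP//B3LYP-D3(BJ)/def2-SVP in the gas phase on the substituted carbon at carbon path, 26.2 kcal/mol, is higher than that on the substituted carbon at oxygen path, 20.4 kcal/mol. The blind forecast of 3.0 kcal/mol for the gap by which the substituted carbon at oxygen path would lie below the other, both barriers taken in electronic energy above the separated molecules at ωB97M-V/def2-TZVP//B3LYP-D3(BJ)/def2-SVP in the gas phase, came out 2.8 kcal/mol too small.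

Now to the saddle points, each of which holds the reacting atoms in a ring of five atoms. Taking the orientation that joins C9 to C5, the optimised structure has 2.15 Å for C9-C5 and 2.29 Å for O3-C8 at the transition state of the substituted carbon at oxygen path. The bond orders are of Wiberg's kind, in the IAO basis, at B3LYP-D3(BJ)/def2-SVP. For these two bonds, the two forming bonds have made 29% of their change in bond order on average at the transition state of the substituted carbon at oxygen path, and the calculation adds a synchronicity of 0.78 at the transition state of the substituted carbon at oxygen path. The orientation that joins C9 to C8 brings 2.10 Å for C9-C8 and 2.20 Å for O3-C5 at the transition state of the substituted carbon at carbon path. Here the two forming bonds have made 36% of their change in bond order on average, and alongside this stands a synchronicity of 0.89 at the transition state of the substituted carbon at carbon path. The transition state is early in both paths.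

With both saddle points in view, the energies come back in. The substituted carbon at oxygen path is favoured over the substituted carbon at carbon path, of the paths computed, and the barrier in electronic energy above the separated molecules at ωB97M-V/def2-TZVP//B3LYP-D3(BJ)/def2-SVP in the gas phase of the substituted carbon at oxygen path lies 5.8 kcal/mol below that of the substituted carbon at carbon path.

How do the two transition states compare in structure? Set side by side, the mean share of their change in bond order that the two forming bonds have made at the transition state of the substituted carbon at oxygen path, 29%, is smaller than that at the transition state of the substituted carbon at carbon path, 36%. For the balance between the two new bonds, the synchronicity at the transition state of the substituted carbon at oxygen path, 0.78, is smaller than that at the transition state of the substituted carbon at carbon path, 0.89. Turning to the two ring products, the reaction energy in electronic energy between the separate, relaxed molecules of the two sides at ωB97M-V/def2-TZVP//B3LYP-D3(BJ)/def2-SVP in the gas phase on the substituted carbon at oxygen path, -42.0 kcal/mol, is lower than that on the substituted carbon at carbon path, -32.0 kcal/mol. Last comes the other pair of barriers: the barrier in electronic energy above the separated molecules at B3LYP-D3(BJ)/def2-SVP in the gas phase on the substituted carbon at oxygen path, 15.6 kcal/mol, is lower than that on the substituted carbon at carbon path, 20.4 kcal/mol.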